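`C/[CH:1]=[N:6]\[C:9](C)=[C:3](\C)N`

Methyl groups stand on three of the four reacting atoms, C1, C9 and C3, and C3 also bears an amino group: `C/[CH:1]=[N:6]\[C:9](C)=[C:3](\C)N>>C[CH:1]1[N:6]=[C:9](C)[C:3]1(C)N`. A carbon-carbon bond forms, a carbon-nitrogen single bond becomes a double bond, a carbon-carbon double bond becomes a single bond and a carbon-nitrogen double bond becomes a single bond: this pattern the step shares with the other members of its class, steps that start from one molecule, all from a public data set, all recomputed at one level. Membership goes by the changing bonds and by which of them share an atom, not by what else the molecule bears; the largest member has 10 non-hydrogen atoms.

The reactant is an open chain whose reacting atoms run C1, N6, C9, C3, with a double bond between C1 and N6, a single bond between N6 and C9, and a second double bond between C9 and C3. C1 is a carbon with one hydrogen and one methyl group. N6 has bonds to C1 and C9 alone and carries no hydrogen. C9 carries one methyl group. C3, at the other end of the chain, has no hydrogen, and the nitrogen of its amino group carries two. In this step the two ends of the chain join: C3-C1 forms as a new carbon-carbon bond. C9-C3 drops to a single bond, C9-N6 rises to a double bond, and C1-N6 drops to a single bond. The product is a ring of four atoms, closed by that new bond, in which C1 and C3 each have four single bonds, and N6 and C9 share the one double bond of the ring.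

In this class one molecule passes through the saddle point; its barriers here are measured from the minimum at the reactant end of the path, at B3LYP-D3(BJ)/def2-SVP, gas phase, on that level's own geometries and harmonic frequencies. A barrier with zero-point energy is the electronic barrier plus the change in the energy that vibrations retain at absolute zero. A correction of -1.3 kcal/mol leads from this step's barrier of 48.4 kcal/mol in electronic energy to 47.1 kcal/mol with zero-point energy. The class is counted over 190 steps: their median correction is -0.9 kcal/mol, and four in five of them fall between -1.7 kcal/mol and -0.4 kcal/mol; the step told here lies inside that range. On a further step of the class take 0.9 kcal/mol off the electronic barrier and keep a margin of 0.8 kcal/mol: that held in at least four of five counted steps. Here: 47.5 kcal/mol with the median correction, 47.1 kcal/mol by the calculation: 0.4 kcal/mol apart, inside the margin.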